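Start with what sits on the reacting atoms. In `CN(C)C(=O)[CH:4]=[N+:5]=[N-:9]` the dimethylamide group stands on C4, the carbon end of the diazo unit, and N9 is the nitrogen at the far end. In `CO[C:3]#[CH:6]` the methoxy group stands on C3 of the triple bond, and C6 carries a hydrogen. The step as drawn is `CN(C)C(=O)[CH:4]=[N+:5]=[N-:9].CO[C:3]#[CH:6]>>CO[C:3]1=[CH:6][C@@H:4](C(=O)N(C)C)[N:5]=[N:9]1`. As drawn, from left to right, this step is a 1,3-dipolar cycloaddition of a diazo compound to an alkyne. Two bonds form, C4-C6 and N9-C3, and a five-membered ring closes. C4-N5 drops to a single bond, and C3-C6 drops to a double bond.

The forecaster reasoned that the dimethylamide group pulls electron density out of C4 and that the methoxy group pushes density into the alkyne. It reasoned that the two partners should therefore suit each other. The forecaster expected such a polarized alkyne to react fairly readily with the diazo compound, along a reasonably open path. The forecaster argued that two sigma bonds are made for two pi bonds lost, so the step should run strongly downhill.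

How high is the climb? Unless something else is named, an energy here is an electronic energy at ωB97M-V/def2-TZVP on geometries from B3LYP-D3(BJ)/def2-SVP in the gas phase and a barrier is counted from the separated molecules. The calculation gives a 20.5 kcal/mol barrier in electronic energy above the separated molecules at ωB97M-V/def2-TZVP//B3LYP-D3(BJ)/def2-SVP in the gas phase. The blind forecast of 17.0 kcal/mol for the barrier in electronic energy above the separated molecules at ωB97M-V/def2-TZVP//B3LYP-D3(BJ)/def2-SVP in the gas phase lies 3.5 kcal/mol under the calculated value.

The same saddle point also stands at a 23.0 kcal/mol barrier in electronic energy above the complex of the two partners at ωB97M-V/def2-TZVP//B3LYP-D3(BJ)/def2-SVP in the gas phase. The same question can be put at the level of the geometries. Counted from the complex of the two partners the barrier in electronic energy at B3LYP-D3(BJ)/def2-SVP in the gas phase is 5.4 kcal/mol higher than counted from the separated molecules. Keep basis-set superposition in mind: with a double-zeta basis, partners that sit close use each other's basis functions, so the complex and the saddle point both come out a few kcal/mol too low relative to the separated molecules.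

Now the method itself, on unchanged structures. Level after level on the same structures (the saddle point and the minima on both sides, from B3LYP-D3(BJ)/def2-SVP), the barrier in electronic energy above the separated molecules in the gas phase reads 15.9 kcal/mol at B3LYP-D3(BJ)/def2-SVP, 22.2 kcal/mol at M06-2X/def2-TZVP, 15.5 kcal/mol at PBE0-D3(BJ)/def2-SVP and 20.5 kcal/mol at ωB97M-V/def2-TZVP. Set beside the first value of that row, going from B3LYP-D3(BJ)/def2-SVP to M06-2X/def2-TZVP//B3LYP-D3(BJ)/def2-SVP, in electronic energy in the gas phase, raises the barrier, counted from the separated molecules, by 6.3 kcal/mol. Going from B3LYP-D3(BJ)/def2-SVP to PBE0-D3(BJ)/def2-SVP//B3LYP-D3(BJ)/def2-SVP, in electronic energy in the gas phase, moves the barrier, counted from the separated molecules, by 0.4 kcal/mol: the two values count as about the same.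

Where does the step lead? The product is `COC1=C[C@@H](C(=O)N(C)C)N=N1`. The path ends with a reaction energy of -58.3 kcal/mol in electronic energy between the minima at the two ends of the path at ωB97M-V/def2-TZVP//B3LYP-D3(BJ)/def2-SVP in the gas phase. The same path shows a reaction energy of -53.5 kcal/mol in electronic energy between the minima at the two ends of the path at B3LYP-D3(BJ)/def2-SVP in the gas phase. The two sides have a reaction energy of -60.7 kcal/mol in electronic energy between the separate, relaxed molecules of the two sides at ωB97M-V/def2-TZVP//B3LYP-D3(BJ)/def2-SVP in the gas phase. The blind forecast of -44.0 kcal/mol for the reaction energy in electronic energy between the separate, relaxed molecules of the two sides at ωB97M-V/def2-TZVP//B3LYP-D3(BJ)/def2-SVP in the gas phase lies 16.7 kcal/mol over the calculated value.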